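`CC[S:2]([CH2:5][CH3:3])=[N:8]C(=O)c1ccoc1`

Sulfur S2 carries two ethyl groups, and nitrogen N8, drawn with a double link to S2, carries a carbonyl group whose carbon is joined to a furan ring, at a ring carbon that has no bond to the ring oxygen. The step as drawn is `CC[S:2]([CH2:5][CH3:3])=[N:8]C(=O)c1ccoc1>>[CH2:3]=[CH2:5].CC[S:2][NH:8]C(=O)c1ccoc1`. The step drawn here, read from left to right, is a syn elimination of a sulfilimine over five centres, the nitrogen taking the beta hydrogen, giving an alkene and a sulfenamide. The left side is one molecule, the sulfilimine, and only one of its two ethyl groups takes part. In that ethyl group, C5 is the methylene carbon bonded to S2, and C3 is the methyl carbon, which bears H3. N8 has no hydrogen on this side. The right side is two separate molecules. One is ethylene, made up of C3 and C5 with their hydrogens, with C3 now bearing two. The other is the sulfenamide, in which S2 bears one ethyl group and N8 bears the former H3 and the carbonyl group. The link between sulfur and nitrogen is drawn single here. H3 passes from C3 to N8: H3-N8 is the new bond, and H3-C3 is lost. C5-S2 breaks as well. C3-C5 rises to a double bond.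

Electronic energies in the gas phase are used throughout; by reaction energy is meant the difference between the separate, relaxed molecules of the two sides; the two levels differ in how the energy is computed, not in the structures: the geometries are those of B3LYP-D3(BJ)/def2-SVP. This step's reaction energy is 5.2 kcal/mol at M06-2X/def2-TZVP and 5.8 kcal/mol at ωB97M-V/def2-TZVP: the reaction energy shifts by +0.6 kcal/mol. Within the class, over 95 counted steps, the median shift is +1.0 kcal/mol, with eight of ten between +0.6 kcal/mol and +1.4 kcal/mol; among those counted, this step lies at the lower end of that span. As to a further step of the class, the reaction energy at ωB97M-V/def2-TZVP is estimated as the one at M06-2X/def2-TZVP plus 1.0 kcal/mol; 0.4 kcal/mol is the margin, that span's farthest reach from its median; that margin is on the change of level alone. For this step the rule yields 5.2 kcal/mol plus 1.0 kcal/mol, that is 6.2 kcal/mol; the calculation at ωB97M-V/def2-TZVP has 5.8 kcal/mol, a gap of 0.4 kcal/mol, inside the margin; if the 1.0 kcal/mol is left out, the gap comes to 0.6 kcal/mol.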